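`O=C(c1cccc([C:5]#[N+:4][S-:9])c1)C(F)(F)F.C[CH:8]=[CH2:1]>>C[C@H:8]1[S:9][N:4]=[C:5](c2cccc(C(=O)C(F)(F)F)c2)[CH2:1]1`

`O=C(c1cccc([C:5]#[N+:4][S-:9])c1)C(F)(F)F.CO[CH:8]=[CH2:1]>>CO[C@H:8]1[S:9][N:4]=[C:5](c2cccc(C(=O)C(F)(F)F)c2)[CH2:1]1`

The two reactions shown share their class: either one, taken from left to right as drawn, is a 1,3-dipolar cycloaddition of a nitrile sulfide to an alkene.

One group is all that separates the two drawings: the methyl member has a methyl group where the methoxy member has a methoxy group. On the left-hand side of each stand two molecules. One is the same in both: a benzene ring with a trifluoroacetyl group and, meta to it, the nitrile sulfide unit, in which the ring-bound C5 is triple-bonded to N4 and N4 carries S9, drawn with a positive charge on N4 and a negative one on S9. The other is the alkene, whose double bond joins C8 to the methylene end C1. On the right-hand side of each stands one molecule, with a five-membered ring of three carbons, one nitrogen and one sulfur. The same changes make it in both members. Two bonds form, C5-C1 and S9-C8. C5-N4 drops to a double bond, C1-C8 drops to a single bond, and the charges on N4 and S9 are gone. No link between two atoms breaks. The changed group sits on C8 on both sides, directly on an atom whose bonds change. In the methyl member its carbon is bonded to C8, in the methoxy member its oxygen. On the left-hand side C8 is an alkene carbon; on the right-hand side it is the ring carbon between S9 and C1.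

The four reaction energies are electronic energies, computed for the gas phase; reaction energies are ranked with their signs, the more negative being the lower, and not ranked at 1.0 kcal/mol or less apart; the four numbers rest on the structures optimised at B3LYP-D3(BJ)/def2-SVP; one definition serves both members: right-hand side less left-hand side, taken between the separate, relaxed molecules of the two sides.

The reaction energies at B3LYP/def2-SVP are -39.2 kcal/mol (the methyl member) and -37.3 kcal/mol (the methoxy member): the methyl member is lower in reaction energy by 1.9 kcal/mol.

The methyl member's reaction energy at B3LYP-D3(BJ)/def2-SVP amounts to -47.6 kcal/mol, the methoxy member's to -45.0 kcal/mol: the methyl member is lower in reaction energy by 2.6 kcal/mol.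

On paper, the methoxy member's reaction forwards and the methyl member's backwards add up to an exchange, whose energy is the methoxy member's reaction energy less the methyl member's.

The methyl member's reaction energy shifts by -8.4 kcal/mol between B3LYP/def2-SVP and B3LYP-D3(BJ)/def2-SVP; the methoxy member's shifts by -7.7 kcal/mol; that takes the difference from +1.9 kcal/mol to +2.6 kcal/mol: a change of 0.7 kcal/mol.

For 1,131 pairs from 621 reactions of the class, the median sizes are 10.1 kcal/mol for the shift of a reaction energy and 0.9 kcal/mol for the change of a difference; in eight pairs out of ten the change stays at 1.9 kcal/mol or less; of 879 pairs with a lower member at B3LYP/def2-SVP, that member is still the lower at B3LYP-D3(BJ)/def2-SVP in 792, the other one in 6, and the call is too close in 81; this pair is part of that count.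

Given a further pair from this class, the difference at B3LYP/def2-SVP serves as the estimate at B3LYP-D3(BJ)/def2-SVP, to within 1.9 kcal/mol eight times out of ten; the ranking is kept in 792 of 879 ranked pairs; for a single reaction energy the median shift is 10.1 kcal/mol, two times the difference's 0.9 kcal/mol or more; the accuracy of either level is not what these counts test.

Carried over unchanged, this pair's difference would be off by 0.7 kcal/mol, within the 1.9 kcal/mol allowed; at B3LYP/def2-SVP as at B3LYP-D3(BJ)/def2-SVP, the lower reaction energy belongs to the methyl member.

How often such an estimate holds was counted on some computed cases of the class; for further cases it may hold less often.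

B3LYP-D3(BJ)/def2-SVP puts the reaction energies too high: on the same geometries ωB97M-V/def2-TZVP gives -55.3 kcal/mol for the methyl member and -53.1 kcal/mol for the methoxy member.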